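What does it do to this cycloaddition when the cyclopropyl group on the alkyne is replaced by a trifluoromethyl group?

Start with the drawings. One partner is `CC(C)/[CH:1]=[S+:6]/[O-:3]`: C1 carries an isopropyl group and a hydrogen and is double-bonded to S6, and S6 carries O3. The other partner is a terminal alkyne, `[CH:4]#[C:2]C1CC1` in the cyclopropyl member and `[CH:4]#[C:2]C(F)(F)F` in the trifluoromethyl member. C1-C4 forms and O3-C2 forms, and the reacting atoms make a ring of five atoms. The group that varies sits directly on C2, an atom that receives one of the new bonds. C4, the alkyne's terminal carbon, carries a hydrogen.

From the structures alone, the forecaster reasoned that C1 would be the nucleophilic end of the dipole and would attack C4. The forecaster expected some negative charge to build up on C2 in the transition state. It reasoned that a trifluoromethyl group would stabilize that charge, while a cyclopropyl group would do the opposite in a mild way. The forecaster expected the trifluoromethyl member to have the lower barrier, and it guessed a size for the gap.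

Barriers are counted from the separated molecules; unless something else is named they are given in electronic energy, in the gas phase, at ωB97M-V/def2-TZVP//B3LYP-D3(BJ)/def2-SVP. The blind forecast that the trifluoromethyl member would have the lower barrier holds: the barrier in electronic energy above the separated molecules at ωB97M-V/def2-TZVP//B3LYP-D3(BJ)/def2-SVP in the gas phase for the trifluoromethyl member, 19.2 kcal/mol, is lower than that for the cyclopropyl member, 20.6 kcal/mol. On the size of the gap, the blind forecast of 4.0 kcal/mol for the gap by which the trifluoromethyl member would lie below the other, both barriers taken in electronic energy above the separated molecules at ωB97M-V/def2-TZVP//B3LYP-D3(BJ)/def2-SVP in the gas phase, came out 2.6 kcal/mol too large. In the calculation, the barrier in electronic energy above the separated molecules at ωB97M-V/def2-TZVP//B3LYP-D3(BJ)/def2-SVP in the gas phase of the cyclopropyl member lies 1.4 kcal/mol above that of the trifluoromethyl member.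

Now we can look inside each transition state. For what comes next, by bond order is meant the Wiberg bond order in the IAO basis, by charge the IAO charge, at B3LYP-D3(BJ)/def2-SVP. Take the bond that reaches the changed atom, O3-C2, and the charge on C1. The two members are about the same in the share of its change in bond order that O3-C2 has made and the charge on C1, all at the transition state. The other new bond is C1-C4. The share of its change in bond order that C1-C4 has made at the transition state of the cyclopropyl member, 39%, is larger than that at the transition state of the trifluoromethyl member, 32%. Within the cyclopropyl member, at the transition state of the cyclopropyl member, O3-C2 is less advanced than C1-C4. The transition state is early in both members.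

Then come the charges on the two alkyne carbons. At C2, the atom bearing the group, the charge on C2 at the transition state of the trifluoromethyl member, -0.02 e, is more negative than that at the transition state of the cyclopropyl member, 0.05 e. At its neighbour C4, the charge on C4 at the transition state of the trifluoromethyl member, -0.21 e, is more positive than that at the transition state of the cyclopropyl member, -0.26 e. At the product end of the step, the reaction energy in electronic energy between the separate, relaxed molecules of the two sides at ωB97M-V/def2-TZVP//B3LYP-D3(BJ)/def2-SVP in the gas phase for the trifluoromethyl member, -57.6 kcal/mol, is lower than that for the cyclopropyl member, -54.3 kcal/mol.

One reacting atom remains, O3, the partner of C2 in the new bond. The charge on O3 at the transition state of the cyclopropyl member, -0.75 e, is more negative than that at the transition state of the trifluoromethyl member, -0.69 e.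

Does the charge on O3 at the transition state go along with the barrier here?

In this pair the lower barrier in electronic energy above the separated molecules at ωB97M-V/def2-TZVP//B3LYP-D3(BJ)/def2-SVP in the gas phase goes with the less negative charge on O3 at the transition state.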